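Two bonds have to break in `COC(=O)[C:10]1=[C:6](c2ccccc2F)[O:1][C:2](=[O:5])[C:7]1=[O:3]>>COC(=O)[C:10]([C:6](c1ccccc1F)=[O:1])=[C:7]=[O:3].[C-:2]#[O+:5]`: O1-C2 and C2-C7, and no new bond is drawn. As drawn, from left to right, this step is a loss of carbon monoxide from a furan-2,3-dione to an alpha-oxoketene. What has to be known before any number can mean anything? The structures come first. The drawn ring has five atoms, O1, C2, C7, C10 and C6, and both breaking bonds end at C2, so C2 leaves the ring with O5 as `[C-]#[O+]`. What stays behind is `COC(=O)[C:10](=[C:7]=[O:3])[C:6](=[O:1])c1ccccc1F`: O1-C6 rises to a double bond, C7-C10 rises to a double bond, and C10-C6 drops to a single bond. The ester group stays on C10 and the fluorophenyl group stays on C6.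

What does this step cost, and how much of that figure belongs to the level chosen? A sceptic asks next where the structures came from. The saddle point and the minima on both sides were optimised at B3LYP-D3(BJ)/def2-SVP, and every other level named below is a single point on those geometries. Barriers are counted from the reactant at its lowest located minimum; unless something else is named they are given in electronic energy, in the gas phase, at B3LYP-D3(BJ)/def2-SVP.

How high is the saddle point at the geometry's own level? The calculation arrives at a barrier of 28.2 kcal/mol in electronic energy above the reactant at its lowest located minimum at B3LYP-D3(BJ)/def2-SVP in the gas phase. And what separates the reactant from the products? The step carries a reaction energy of 19.3 kcal/mol in electronic energy between the separate, relaxed molecules of the two sides at B3LYP-D3(BJ)/def2-SVP in the gas phase.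

How far do these numbers differ when the level changes? Start with B3LYP/6-31G(d). This single point returns a barrier of 27.9 kcal/mol in electronic energy above the reactant at its lowest located minimum at B3LYP/6-31G(d)//B3LYP-D3(BJ)/def2-SVP in the gas phase. Beside it stands a reaction energy of 16.6 kcal/mol in electronic energy between the separate, relaxed molecules of the two sides at B3LYP/6-31G(d)//B3LYP-D3(BJ)/def2-SVP in the gas phase. What is the shift? In electronic energy in the gas phase, the change from B3LYP-D3(BJ)/def2-SVP to B3LYP/6-31G(d)//B3LYP-D3(BJ)/def2-SVP moves the barrier, counted from the reactant at its lowest located minimum, by 0.3 kcal/mol, which counts as about the same.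

Next comes B3LYP-D3(BJ)/def2-TZVP, with a barrier of 25.0 kcal/mol in electronic energy above the reactant at its lowest located minimum at B3LYP-D3(BJ)/def2-TZVP//B3LYP-D3(BJ)/def2-SVP in the gas phase. For the two ends of the step, the same geometries give a reaction energy of 12.7 kcal/mol in electronic energy between the separate, relaxed molecules of the two sides at B3LYP-D3(BJ)/def2-TZVP//B3LYP-D3(BJ)/def2-SVP in the gas phase. Is that shift one to pass over? Here is its size: in electronic energy in the gas phase, the change from B3LYP-D3(BJ)/def2-SVP to B3LYP-D3(BJ)/def2-TZVP//B3LYP-D3(BJ)/def2-SVP lowers the barrier, counted from the reactant at its lowest located minimum, by 3.2 kcal/mol.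

A sceptic then wants another name on the list, PBE0-D3(BJ)/def2-TZVP. Its barrier is a barrier of 32.1 kcal/mol in electronic energy above the reactant at its lowest located minimum at PBE0-D3(BJ)/def2-TZVP//B3LYP-D3(BJ)/def2-SVP in the gas phase. The products stand at a reaction energy of 22.2 kcal/mol in electronic energy between the separate, relaxed molecules of the two sides at PBE0-D3(BJ)/def2-TZVP//B3LYP-D3(BJ)/def2-SVP in the gas phase. And against the geometry's own level? In electronic energy in the gas phase, the change from B3LYP-D3(BJ)/def2-SVP to PBE0-D3(BJ)/def2-TZVP//B3LYP-D3(BJ)/def2-SVP raises the barrier, counted from the reactant at its lowest located minimum, by 3.9 kcal/mol.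

One name remains, ωB97M-V/def2-TZVP. This single point yields a barrier of 27.3 kcal/mol in electronic energy above the reactant at its lowest located minimum at ωB97M-V/def2-TZVP//B3LYP-D3(BJ)/def2-SVP in the gas phase. For the products it has a reaction energy of 11.3 kcal/mol in electronic energy between the separate, relaxed molecules of the two sides at ωB97M-V/def2-TZVP//B3LYP-D3(BJ)/def2-SVP in the gas phase. What remains to be asked is the shift. In electronic energy in the gas phase, the change from B3LYP-D3(BJ)/def2-SVP to ωB97M-V/def2-TZVP//B3LYP-D3(BJ)/def2-SVP moves the barrier, counted from the reactant at its lowest located minimum, by 0.9 kcal/mol, which counts as about the same.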